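`CCOC(=O)[C:8]1=[N:5][C@@H:7](C)[CH2:9]1`

Four bonds have to change here, C9-C7, C9-C8, N5-C7 and C8-N5, in this reaction: `CCOC(=O)[C:8]1=[N:5][C@@H:7](C)[CH2:9]1>>CCOC(=O)[C:8](/[N:5]=[CH:7]/C)=[CH2:9]`. As drawn, from left to right, this step is a four-electron ring opening of a 1-azetine.

The starting material is a ring of four atoms, C8, N5, C7 and C9, and the ring holds one double bond, the one between C8 and N5. C8 is the carbon of that double bond, and it carries the ethyl ester group outside the ring. N5 is the ring nitrogen and has two neighbours, C8 and C7, with no hydrogen on it. C7 is the stereocentre of the molecule: besides N5 and C9 it bears a methyl group and one hydrogen. C9 is the methylene carbon of the ring, with two hydrogens, and it links C7 to C8.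

Reactant and product are isomers, so nothing enters or leaves. One bond breaks outright: C9-C7 breaks, and the ring opens. The three other changes all lie on bonds that the ring already has. C9-C8 rises to a double bond, N5-C7 rises to a double bond, and C8-N5 drops to a single bond.

The product is an open chain with two new double bonds. C8 now bears the ester group, a single bond to N5 and a double bond to C9, which has become a terminal methylene end. C7 is now an imine carbon, bearing the methyl group and one hydrogen, and it is no stereocentre in this open chain.

Both barriers are electronic energies in the gas phase, counted from the reactant at its lowest located minimum, on geometries from B3LYP-D3(BJ)/def2-SVP. This step's barrier is 30.8 kcal/mol at B3LYP-D3(BJ)/def2-SVP and 29.5 kcal/mol at B3LYP-D3(BJ)/def2-TZVP: it moves by -1.3 kcal/mol. That move has a median of -1.3 kcal/mol in its class (328 steps computed alike) and runs from -1.7 kcal/mol to -0.7 kcal/mol in eight of ten: this step lies inside that span. What to allow for on a next step of this class computed alike: 0.6 kcal/mol around the barrier at B3LYP-D3(BJ)/def2-SVP with the class's median added, as in eight of ten or more of these steps. For this step the sum is 29.5 kcal/mol and the barrier at B3LYP-D3(BJ)/def2-TZVP 29.5 kcal/mol: 0.0 kcal/mol apart, within the allowance.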